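I start from the two drawings: `C[C@H:9](CO[CH:4]=[O:6])[OH:12]>>C[C:9](CO[CH2:4][OH:6])=[O:12]`, and then `N[C:1](=O)[N:5](O)[C:10](O)=[O:3]>>N[C:1](=O)[O:3]/[C:10](O)=[N:5]/O`. I call them the first reaction and the second reaction, in the order drawn. They share no molecule. I take them one at a time.

What goes into the first reaction is `C[C@H:9](CO[CH:4]=[O:6])[OH:12]`. One molecule, an open chain. I walk along it. A methyl group sits on C9. C9 is a stereocentre, and it also carries H9, the hydroxyl oxygen O12 and a methylene group. O12 holds H12. The methylene group leads to an ester oxygen, and the ester oxygen leads to C4. C4 is a formyl carbon: one hydrogen of its own, and a double bond to O6. I have a secondary alcohol at one end and a formate ester at the other, with a methylene group and an oxygen between C9 and C4.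

Now the changes. H9 leaves C9 and lands on C4: C9-H9 breaks, C4-H9 forms. H12 leaves O12 and lands on O6: O12-H12 breaks, O6-H12 forms. Two bonds break, two bonds form, and all four end at a hydrogen. The heavy atoms answer. C9-O12 rises to a double bond. C4-O6 drops to a single bond. I trace the reacting atoms round: C9, H9, C4, O6, H12, O12, and back to C9. At the saddle point they form a ring of six atoms. What comes out is `C[C:9](CO[CH2:4][OH:6])=[O:12]`. C9 is now a ketone carbon, and its stereocentre is gone. C4 now carries two hydrogens and a hydroxyl group, and it still hangs on the ether oxygen. The alcohol end has been oxidised, the formate end reduced, inside one molecule.

All barriers here stand at ωB97M-V/def2-TZVP on geometries from B3LYP-D3(BJ)/def2-SVP in the gas phase; each barrier is counted from the minimum at the reactant end of the path. Temperature 298.15 K; zero-point and thermal terms from a frequency calculation at B3LYP-D3(BJ)/def2-SVP. From electronic energy to free energy, the first reaction's barrier in kcal/mol reads 55.9 (electronic energy), 50.8 (zero-point energy added), 50.3 (enthalpy), 51.5 (free energy, harmonic, 1 atm), 51.4 (free energy, low modes after Grimme, 1 M).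

On to the second reaction. What goes in is `N[C:1](=O)[N:5](O)[C:10](O)=[O:3]`. Again one molecule, again an open chain. N5 is the hub. It carries three things: a hydroxyl group, C1 and C10. C1 is the carbon of a carbamoyl group, with an amino group and a carbonyl oxygen of its own. C10 is the carbon of a carboxyl group, with a hydroxyl group and the carbonyl oxygen O3. I count the bonds to hydrogen: two on the amino nitrogen, one on each of the two hydroxyl groups. Four. None of them is touched.

The changes are all among heavy atoms. N5-C1 breaks. C1-O3 forms. The carbamoyl group moves whole from N5 to O3, amino group and carbonyl oxygen riding along. N5-C10 rises to a double bond. C10-O3 drops to a single bond. The reacting atoms are C1, N5, C10 and O3, and at the saddle point they form a ring of four atoms. What comes out is `N[C:1](=O)[O:3]/[C:10](O)=[N:5]/O`. C10 is now doubly bonded to N5, N5 keeps its hydroxyl group, and O3 bridges C10 and C1.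

The barrier of the second reaction, kind by kind, in kcal/mol: 55.8 (electronic energy), 53.7 (with zero-point energy), 54.0 (enthalpy), 53.4 (free energy, harmonic, 1 atm), 53.4 (free energy, low modes after Grimme, 1 M). A move of the standard state from 1 atm to 1 M changes neither free-energy barrier: one species goes in and one saddle point comes out in each reaction. Apart from the standard state, the last step moves the first reaction's barrier by -0.1 and the second's by 0.0 kcal/mol: the low modes' treatment after Grimme.

Now I lay the drawings side by side. Alike: each reaction starts from one open-chain molecule and rearranges it into one isomer. Each has one bond that drops to a single bond and one that rises to a double bond. Each closes a ring of reacting atoms at the saddle point. Unlike: the elements differ, with nitrogen present in the second reaction alone. The ring sizes differ, six against four. Two bonds form and two break in the first reaction; one forms and one breaks in the second. What travels differs too: two single hydrogen atoms there, a whole carbamoyl group here. The tally of bonds to hydrogen differs as well. In the hydroxy ester I count three on the methyl group, two on the methylene group, and one each on C9, O12 and C4. Eight.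

Reading the changing bonds of both drawings side by side, one or more of the bonds that form or break in the first reaction end at a hydrogen atom, in the second reaction none does; both start from one molecule and end as one. With two hydrogens travelling in one case and a carbamoyl group in the other, in electronic energy the two barriers lie within 1.0 kcal/mol of each other; in free energy (low modes after Grimme, 1 M) the second reaction's is the higher by 2.0 kcal/mol. Now the family of the double hydrogen transfer: among the 1,084 reactions from one molecule with a hydrogen among the atoms whose bonds form or break, whose changing bonds close a ring of six, the zero-point step has a median of -3.9 and its first and last tenth at -5.4 and -2.1 kcal/mol: the first reaction's, -5.1 kcal/mol, lies between these two tenths. Beside the hydrogen transfer stands the carbamoyl migration: the second reaction's zero-point step, -2.1 kcal/mol, lies between the first and the last tenth of the 2,894 reactions from one molecule with no hydrogen among the atoms whose bonds form or break, whose changing bonds close a ring of four: median -1.9, first and last tenth -3.3 and -0.8 kcal/mol. Back to my pair: in the calculation, adding zero-point energy moves the first reaction's barrier by -5.1 and the second reaction's by -2.1 kcal/mol: the first reaction's step is the lower by 3.0 kcal/mol. Counting bonds to hydrogen off the drawings leads on: the first reaction has eight modes above 2,500 cm-1 in the reactant and six at the saddle point; the second has four and four; in both the first count equals the number of bonds to hydrogen atoms. C9-H9 and O12-H12 are the bonds to hydrogen that break, and the modes above 2,500 cm-1 move the first reaction's barrier by -9.6 and the second's by +0.4 kcal/mol: the first reaction's part is the lower by 10.0 kcal/mol; all other modes together move the first's by +4.5 and the second's by -2.5 kcal/mol. Among pairs built like mine, as in 79 of 100 pairs of this kind, the reaction with a hydrogen among the atoms whose bonds form or break has the lower zero-point step. The modes above 2,500 cm-1 are the stretches of the bonds to hydrogen; in the first reaction the two bonds to hydrogen that break have no such stretch at the saddle point, and these stretches' zero-point energy comes off the barrier.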